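`FC(F)(F)c1cccc[n:3]1.C[C:8]1(C(F)(F)F)[O:5][O:6]1`

Three bonds have to be made or broken here, N3-O5, O5-O6 and O5-C8, in `FC(F)(F)c1cccc[n:3]1.C[C:8]1(C(F)(F)F)[O:5][O:6]1>>FC(F)(F)c1cccc[n+:3]1[O-:5].C[C:8](C(F)(F)F)=[O:6]`.

The step drawn here, read from left to right, is an oxidation of a pyridine at nitrogen to its N-oxide by a dioxirane.

The left side holds two molecules. The pyridine is a six-membered ring of five carbons and one nitrogen, and a trifluoromethyl group is attached to one of the two ring carbons next to that nitrogen. The ring nitrogen is N3, which carries no oxygen and no formal charge on this side. The dioxirane is a three-membered ring of one carbon and two oxygens. Its carbon, C8, bears a methyl group and a trifluoromethyl group and is bonded to both O5 and O6, which are also bonded to each other.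

The right side again holds two molecules. O5 passes from the dioxirane to N3, and N3-O5 is the new bond. O5-O6 and O5-C8 are gone, and N3 is the one partner of O5 in the product. N3 bears a formal plus charge and O5 a formal minus charge, two opposite charges on neighbouring atoms in a molecule that is neutral overall. The other product is trifluoroacetone, the ketone that remains of the dioxirane. The ring of the dioxirane is gone, and O6-C8 rises to a double bond. C8 now has three neighbours: O6, the methyl carbon and the carbon of the trifluoromethyl group.

The geometries come from B3LYP-D3(BJ)/def2-SVP and stay the same at both levels; by reaction energy is meant the difference between the separate, relaxed molecules of the two sides; all energies are electronic energies in the gas phase.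

This step's reaction energy reads -30.3 kcal/mol at B3LYP/def2-SVP and -30.9 kcal/mol at B3LYP-D3(BJ)/def2-SVP; the shift is -0.6 kcal/mol.

Over 36 counted steps of this class, the median shift is -0.7 kcal/mol, with eight of ten between -1.3 kcal/mol and -0.3 kcal/mol; among those counted, this step lies inside that span.

For a further step of this class, the estimate of the reaction energy at B3LYP-D3(BJ)/def2-SVP is the value at B3LYP/def2-SVP less 0.7 kcal/mol, give or take 0.6 kcal/mol (how far that span reaches from its median); that margin is on the change of level alone; in this class the margin exceeds half of the median shift (0.6 kcal/mol against 0.7 kcal/mol): eight of ten counted steps shift the same way, by anything from -1.3 kcal/mol to -0.3 kcal/mol, so the rule gives the direction rather than the size.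

Worked on this step, -30.3 kcal/mol less 0.7 kcal/mol makes -31.0 kcal/mol, against -30.9 kcal/mol at B3LYP-D3(BJ)/def2-SVP; the two values lie 0.1 kcal/mol apart, inside the margin; the rule aside, 0.6 kcal/mol separates the value at B3LYP/def2-SVP from the value at B3LYP-D3(BJ)/def2-SVP. This step's reaction energy is better taken from ωB97M-V/def2-TZVP, which on the same geometries gives -23.6 kcal/mol.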